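Student: How high does the barrier come out when the ring of `C[c:8]1[n:6][c:7](O)[c:3](C)[o:9]1` contracts to `CC(=O)[C@@]1(O)N=C1C`, and what does the saddle point look like?

Tutor: Let us begin where the forecaster began, with nothing but the two drawings. The forecaster thought at once of what the five-membered ring gives up. It reasoned that the special stability of the cyclic conjugated system would be lost and that a three-membered ring would have to be paid for. The forecaster judged that the new carbonyl group on C3 would be the only compensation. From this the forecaster concluded that the step should cost energy overall. The forecaster reasoned that the methyl groups and the hydroxyl group might soften the positive character developing at C8, but it thought that this could not make up for what the ring gives up. For a step of that kind the forecaster expected a saddle point that looks like the product, with the link from C8 to the ring oxygen largely gone and the link across the ring substantially made. It also expected the new carbon-carbon contact to be still longer than an ordinary single bond. A high barrier was expected as well.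

Now read the drawings yourself. In the reactant C8 sits between N6 and O9. In the product C8-O9 breaks and C7-C8 forms, so N6, C7 and C8 make up a three-membered ring, and O9 ends as the carbonyl oxygen on C3. At the transition state the reacting atoms form a ring of four atoms.

Geometry comes next. The optimised reactant has C8-O9 measuring 1.35 Å at the reactant end of the path, and at the saddle point the same contact appears as C8-O9 measuring 2.35 Å at the transition state. On that distance, the forecast of 1.95 Å for C8-O9 came out 0.40 Å too short. The closing contact is found as C7-C8 measuring 2.03 Å, on its way to C7-C8 measuring 1.45 Å at the product end of the path. The blind forecast of 1.85 Å for C7-C8 at the transition state came out 0.18 Å too short.

To ask how far each bond has come we need a convention: the bond orders are of Wiberg's kind, in the IAO basis and the charges are IAO charges, at B3LYP-D3(BJ)/def2-SVP. By that count C8-O9 has covered 87% of the way to its product bond order at the transition state, while C7-C8 has covered 29% of the way to its product bond order. As for the sequence, along the path C7-C8 lags behind C8-O9, and along the path the bonds change in one stage. The charge on the departing oxygen goes along with this: the calculation has -0.26 e on O9 at the reactant end of the path and -0.55 e on O9 at the transition state. Averaging over the pair, the two forming and breaking bonds have made 58% of their change in bond order on average. Regarding the place of the saddle point on the path: the blind forecast that the transition state would be late does not hold: the saddle point is central.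

That leaves the energies, and a word on how they are counted: the level is ωB97M-V/def2-TZVP//B3LYP-D3(BJ)/def2-SVP in the gas phase and the energies are given in electronic energy, unless something else is named; a barrier is counted from the minimum at the reactant end of the path. Between the two ends the calculation finds a reaction energy in electronic energy between the minima at the two ends of the path at ωB97M-V/def2-TZVP//B3LYP-D3(BJ)/def2-SVP in the gas phase that comes to 37.9 kcal/mol. The climb to the saddle point comes out as a barrier of 84.8 kcal/mol in electronic energy above the minimum at the reactant end of the path at ωB97M-V/def2-TZVP//B3LYP-D3(BJ)/def2-SVP in the gas phase. Against that number, the blind forecast of 57.0 kcal/mol for the barrier in electronic energy above the minimum at the reactant end of the path at ωB97M-V/def2-TZVP//B3LYP-D3(BJ)/def2-SVP in the gas phase came out 27.8 kcal/mol too low.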